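The reaction begins at the reactant end of the path and is drawn as `C[C:3]([O:9][C@H:7](c1ccc([N+](=O)[O-])cc1)[CH:6]=[CH2:4])=[NH:8]>>C[C:3](=[O:9])[NH:8][CH2:4]/[CH:6]=[CH:7]/c1ccc([N+](=O)[O-])cc1`. The step drawn here, read from left to right, is a [3,3]-sigmatropic rearrangement of an allylic imidate to an amide (the Overman type).

On the left, O9 links C3 to C7. C3 carries a methyl group and a double bond to N8, which bears one hydrogen. C7 carries a hydrogen, the benzene ring with its nitro group, and C6, and C6 is double-bonded to the terminal C4. The atoms N8, C3, O9, C7, C6 and C4 make a chain of six, and its two ends are the atoms that are bonded to each other on the right. There, N8-C4 forms and O9-C7 breaks. C3-O9 rises to a double bond and N8-C3 drops to a single bond. C7-C6 rises to a double bond and C6-C4 drops to a single bond. On the right, C3 is the carbon of an amide, with O9 double-bonded to it and N8 single-bonded, and C4 is a methylene group between N8 and C6. C7 keeps the benzene ring, and the right-hand structure draws the double bond between C7 and C6 as trans.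

To follow this along the path, two conventions come in. Throughout, the setting, unless another is named: electronic energy, B3LYP-D3(BJ)/def2-SVP, the gas phase, with a barrier measured from the minimum at the reactant end of the path. For the bonds, the bond orders are of Wiberg's kind, in the IAO basis.

The atoms to watch near the start of the stretch are N8 and C4, the ends of the chain, and O9 and C7 in its middle: 4% of the way along the stretch of the path in which the bonds change, the electronic energy at B3LYP-D3(BJ)/def2-SVP in the gas phase lies 19.7 kcal/mol above the minimum at the reactant end of the path; N8-C4 measures 2.51 Å (bond order 0.05), O9-C7 measures 1.50 Å (0.84).

Where on the stretch does the transition state lie? The transition state is reached at 43% of the stretch of the path in which the bonds change. What do N8-C4 and O9-C7 look like at that saddle point? 43% of the way along the stretch of the path in which the bonds change, the electronic energy at B3LYP-D3(BJ)/def2-SVP in the gas phase lies 31.9 kcal/mol above the minimum at the reactant end of the path; N8-C4 measures 2.18 Å (bond order 0.30), O9-C7 measures 1.87 Å (0.46).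

How high is that saddle point? The calculation finds a barrier that comes to 31.9 kcal/mol in electronic energy above the minimum at the reactant end of the path at B3LYP-D3(BJ)/def2-SVP in the gas phase. Beside it stands a barrier that comes to 37.3 kcal/mol in electronic energy above the minimum at the reactant end of the path at ωB97M-V/def2-TZVP//B3LYP-D3(BJ)/def2-SVP in the gas phase.

Is this transition state early, central or late? Early or late is judged here by the bond orders: on average the two forming and breaking bonds have come 40% of their way at the transition state (early under 40%, late over 60%), which makes it central; the place on the way, in per cent of the stretch, is a second measure. The path runs in one stage.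

Beyond the saddle point, the same four atoms N8, C4, O9 and C7 are the ones to read: 73% of the way along the stretch of the path in which the bonds change, the electronic energy at B3LYP-D3(BJ)/def2-SVP in the gas phase lies 20.5 kcal/mol above the minimum at the reactant end of the path; N8-C4 measures 1.87 Å (bond order 0.71), O9-C7 measures 2.12 Å (0.14). At 73% of that stretch the path is not yet at its end: the energy there lies 42.6 kcal/mol above the minimum at the product end of the path. The step comes out with a reaction energy of -22.1 kcal/mol in electronic energy between the minima at the two ends of the path at B3LYP-D3(BJ)/def2-SVP in the gas phase.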